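Look at what is drawn on the board before you think about any energy. You have the azide `C=C[N:9]=[N+:2]=[N-:5]` and the alkene `COC[CH:7]=[C:6](C)C`. On the azide, N9 carries the vinyl group, N5 is the bare terminal nitrogen, and N2 stands between them. On the alkene, C6 carries two methyl groups, while C7 carries one hydrogen and the methoxymethyl arm. The oxygen of that arm sits one carbon away from C7.

What can these two molecules do? Each end of the azide has to bond to one carbon of the double bond, and you can pair them in two ways. One pairing is drawn as `C=C[N:9]=[N+:2]=[N-:5].COC[CH:7]=[C:6](C)C>>C=C[N:9]1[N:2]=[N:5][C:6](C)(C)[C@@H:7]1COC`. There N9-C7 forms and N5-C6 forms, and the path goes by the name methyl-bearing carbon at terminal nitrogen. The other pairing is drawn as `C=C[N:9]=[N+:2]=[N-:5].COC[CH:7]=[C:6](C)C>>C=C[N:9]1[N:2]=[N:5][C@H:7](COC)[C:6]1(C)C`. There N9-C6 forms and N5-C7 forms, and this path goes by the name methyl-bearing carbon at substituted nitrogen. Count the new bonds: two form on either path. Either way the product holds a five-membered ring. The carbon-carbon double bond drops to a single bond in both, and so does N9-N2. The vinyl group stays on N9. In one product C7 and its arm stand beside N9, and in the other C6 and its two methyl groups stand there.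

What should you expect from the structures alone? The forecaster reasoned that the two methyl groups should make C6 the carbon best able to bear a developing positive charge. The forecaster thought that C7 would then be the nucleophilic end of the double bond. It reasoned that this carbon should bond to the terminal N5 and that C6 should end up on N9. The forecaster judged that two methyl groups beside the vinyl group would pull the other way. It thought that this cost would be small with a flat vinyl group and long new bonds. The forecaster expected that the methyl-bearing carbon at substituted nitrogen path would have the lower barrier and that the margin would be moderate.

Energies come in at this point, and unless something else is named, barriers are counted from the separated molecules and given in electronic energy, in the gas phase, at ωB97M-V/def2-TZVP//B3LYP-D3(BJ)/def2-SVP. The blind forecast that the methyl-bearing carbon at substituted nitrogen path would have the lower barrier holds: the barrier in electronic energy above the separated molecules at ωB97M-V/def2-TZVP//B3LYP-D3(BJ)/def2-SVP in the gas phase on the methyl-bearing carbon at terminal nitrogen path, 20.9 kcal/mol, is higher than that on the methyl-bearing carbon at substituted nitrogen path, 19.7 kcal/mol. As for the size of the gap, the blind forecast of 2.0 kcal/mol for the gap by which the methyl-bearing carbon at substituted nitrogen path would lie below the other, both barriers taken in electronic energy above the separated molecules at ωB97M-V/def2-TZVP//B3LYP-D3(BJ)/def2-SVP in the gas phase, came out 0.8 kcal/mol too large, which counts as a hit.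

Now walk each path to its saddle point, where the reacting atoms form a ring of five atoms. A word on the quantities you will meet there: the bond orders are of Wiberg's kind, in the IAO basis and the charges are IAO charges, at B3LYP-D3(BJ)/def2-SVP. How far along are the paths at that point? The transition state is early in both paths. Begin with the pairing of C6 with N5: N5-C6 at the transition state of the methyl-bearing carbon at terminal nitrogen path, 2.13 Å, is shorter than N9-C7, 2.19 Å. Now the pairing of C6 with N9: N9-C6 at the transition state of the methyl-bearing carbon at substituted nitrogen path, 2.24 Å, is longer than N5-C7, 2.13 Å.

What do the two alkene carbons carry at these saddle points? On the pairing of C6 with N5 the calculation has C6 with a charge of 0.04 e at the transition state of the methyl-bearing carbon at terminal nitrogen path and C7 with a charge of -0.12 e. On the pairing of C6 with N9 it has C6 with a charge of 0.10 e at the transition state of the methyl-bearing carbon at substituted nitrogen path and C7 with a charge of -0.17 e. At the azide ends, the two paths are about the same in the charge on N9 and the charge on N5, all at the transition state.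

Put the two saddle points on one scale, from the common zero of the separated molecules. Between them, the barrier in electronic energy above the separated molecules at ωB97M-V/def2-TZVP//B3LYP-D3(BJ)/def2-SVP in the gas phase of the methyl-bearing carbon at terminal nitrogen path lies 1.2 kcal/mol above that of the methyl-bearing carbon at substituted nitrogen path. The methyl-bearing carbon at substituted nitrogen path is favoured over the methyl-bearing carbon at terminal nitrogen path, of the paths computed.

Turn from the saddle points to the two rings themselves: the reaction energy in electronic energy between the separate, relaxed molecules of the two sides at ωB97M-V/def2-TZVP//B3LYP-D3(BJ)/def2-SVP in the gas phase on the methyl-bearing carbon at terminal nitrogen path, -35.5 kcal/mol, is lower than that on the methyl-bearing carbon at substituted nitrogen path, -32.3 kcal/mol. A second look at the barriers comes from the method that supplied the geometries: the barrier in electronic energy above the separated molecules at B3LYP-D3(BJ)/def2-SVP in the gas phase on the methyl-bearing carbon at terminal nitrogen path, 14.0 kcal/mol, is higher than that on the methyl-bearing carbon at substituted nitrogen path, 12.4 kcal/mol.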